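`C[n:5]1[n:9][n:1][c:3](-c2ccccc2-c2ccoc2)[n:6]1`

A methyl group stands on N5 and an aryl group on C3 in the step `C[n:5]1[n:9][n:1][c:3](-c2ccccc2-c2ccoc2)[n:6]1>>C[N-:5][N+:6]#[C:3]c1ccccc1-c1ccoc1.[N:9]#[N:1]`. As drawn, from left to right, this step is a loss of dinitrogen from a 2,5-disubstituted tetrazole to a nitrile imine. The reactant `C[n:5]1[n:9][n:1][c:3](-c2ccccc2-c2ccoc2)[n:6]1` is built around a tetrazole ring of five atoms, four of them nitrogen and one carbon. Going round that ring from the atom that bears the methyl group, the sequence runs N5, N9, N1, C3, N6 and back to N5. N5 has two ring neighbours, N9 and N6, and its methyl group. C3 has two ring neighbours, N1 and N6, and the aryl group. N9, N1 and N6 bear no substituent. The aryl group on C3 is a benzene ring with a furan ring on the carbon ortho to the link with C3, and the furan is joined through a carbon that is not adjacent to its oxygen. Every bond that changes lies inside the tetrazole ring. Two bonds break, C3-N1 and N5-N9, and these are the two ring bonds that join the pair N9 and N1 to the other ring atoms. That pair leaves as dinitrogen `[N:9]#[N:1]`, with N9-N1 drawn as a triple bond. What remains is the open nitrile imine `C[N-:5][N+:6]#[C:3]c1ccccc1-c1ccoc1`, in which the chain runs from N5 through N6 to C3. C3 now bears the aryl group and a triple bond to N6, N6 carries a formal positive charge, and N5 bears the methyl group and a formal negative charge. Barriers from the reactant at its lowest located minimum, in electronic energy, in the gas phase, on geometries optimised at B3LYP-D3(BJ)/def2-SVP. This step's barrier reads 41.7 kcal/mol at B3LYP/def2-SVP and 41.3 kcal/mol at B3LYP-D3(BJ)/def2-SVP, a move by -0.4 kcal/mol. The class's own record, 171 steps computed alike: a median move of -0.1 kcal/mol, eight of ten from -0.6 kcal/mol to +0.2 kcal/mol: this step lies inside that span. Between B3LYP/def2-SVP and B3LYP-D3(BJ)/def2-SVP the class's median move is small, -0.1 kcal/mol: on a next step of this class computed alike it is the allowance that counts: 0.5 kcal/mol around the barrier at B3LYP/def2-SVP with the median added, as in eight of ten or more of these steps. This step's own sum, 41.6 kcal/mol, misses its barrier at B3LYP-D3(BJ)/def2-SVP by 0.3 kcal/mol: within the allowance; without the median added the miss is 0.4 kcal/mol; this step is one of the 171 steps counted.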